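I put myself where the forecaster stood. It could see the structures and the bonds that change. It could see the level and the medium too. It could see no number of the calculation. So I start from the drawing.

The step as drawn is `[CH2:4]=[NH+:1][CH2-:8].C/[CH:9]=[CH:6]/OC(F)(F)F>>C[C@@H:9]1[CH2:4][NH:1][CH2:8][C@H:6]1OC(F)(F)F`. As drawn, from left to right, this step is a 1,3-dipolar cycloaddition of an azomethine ylide to an alkene. Partner A is `[CH2:4]=[NH+:1][CH2-:8]`, which bears N1, C4 and C8, and partner B is `C/[CH:9]=[CH:6]/OC(F)(F)F`, which bears C6 and C9.

I read the atoms off one by one. C4 and C8 both hang on N1. C9 carries the methyl group. C6 carries the trifluoromethoxy group through its oxygen. Two bonds form, C4-C9 and C8-C6. C4-N1 drops to a single bond. C9-C6 drops to a single bond. A ring of five atoms closes: N1, C4, C9, C6 and C8. That much is certain from the drawing, and I commit to it.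

Now I follow the forecaster's reasoning. The forecaster reasoned that the two carbon ends of partner A would be equivalent. It concluded that any asymmetry would have to come from partner B. It expected the oxygen on C6 to polarise the double bond. It expected C6 to be the end that best accepts electron density. The filled orbital of partner A should then meet the empty orbital of partner B with a bias toward C6. So C8-C6 should be the shorter forming bond, and C4-C9 should be the longer. The forecaster reasoned that the methyl group on C9 would add a further cost at that end.

Then came the question of where the saddle point would lie. The forecaster reasoned that two sigma bonds in place of two pi bonds would make the step strongly exothermic. It expected an early transition state, and it expected both forming bonds to be long.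

Last came the barrier. The forecaster thought that the trifluoromethoxy group would be a weaker donor than a plain alkoxy group. It reasoned that this group would therefore do little to raise the barrier. It expected the free-energy barrier to come chiefly from the translational and rotational freedom lost when two molecules combine. A smaller electronic cost would sit on top of that.

Now I turn to the calculation, which follows the endo path. Endo and exo go by the alkene's methyl group here, and not by its ether group. I take the saddle point itself. It is a true one, with a single imaginary frequency of 283i cm-1. How long are the forming bonds there? The optimised structure has a C4-C9 distance of 2.44 Å at the transition state. The forecast of 2.35 Å for C4-C9 came out 0.09 Å too short, which counts as a hit. The other forming bond stands at a C8-C6 distance of 2.50 Å. The forecast of 2.15 Å for C8-C6 came out 0.35 Å too short. C8-C6 at the transition state, 2.50 Å, is longer than C4-C9, 2.44 Å. The forecast that C8-C6 would be the shorter forming bond does not hold. For scale, the closed ring has a C4-C9 distance of 1.55 Å at the product end of the path and a C8-C6 distance of 1.55 Å.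

Lengths alone leave me short of a measure of progress, so I go to the electrons. The charges are IAO charges and the bond orders are of Wiberg's kind, in the IAO basis, at B3LYP-D3(BJ)/def2-SVP. The saddle point carries C4-C9 with a bond order of 0.25 at the transition state and C8-C6 with a bond order of 0.23. Beside them stand C4-N1 with a bond order of 1.33, C9-C6 with a bond order of 1.65 and N1-C8 with a bond order of 1.36. The two forming bonds have made 22% of their change in bond order on average. The blind forecast that the transition state would be early holds: the saddle point is early. Along the path the bonds change in one stage.

Which way does charge go? On the orbitals, the gap from the HOMO of partner B to the LUMO of partner A at B3LYP-D3(BJ)/def2-SVP, 7.1 eV, is larger than the gap from the HOMO of partner A to the LUMO of partner B at B3LYP-D3(BJ)/def2-SVP, 4.5 eV. Partner A has given up 0.14 e of charge at the transition state, and partner B has taken up 0.14 e of charge at the transition state.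

Energies come last. The level is ωB97M-V/def2-TZVP//B3LYP-D3(BJ)/def2-SVP in the gas phase, the energies are given in free energy (low modes after Grimme, 1 M) and a barrier is counted from the separated molecules, unless something else is named. Between the two sides the calculation has a reaction energy of -57.6 kcal/mol between the separate, relaxed molecules of the two sides, in free energy (low modes after Grimme, 1 M) at ωB97M-V/def2-TZVP//B3LYP-D3(BJ)/def2-SVP in the gas phase. How high is the climb? The step has a barrier that comes to 12.0 kcal/mol above the separated molecules, in free energy (low modes after Grimme, 1 M) at ωB97M-V/def2-TZVP//B3LYP-D3(BJ)/def2-SVP in the gas phase. The blind forecast of 17.0 kcal/mol for the barrier in free energy (low modes after Grimme, 1 M) above the separated molecules at ωB97M-V/def2-TZVP//B3LYP-D3(BJ)/def2-SVP in the gas phase came out 5.0 kcal/mol too high.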